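Which bonds does this step make and lose, and where does it stand in its class? In the reaction as drawn, `[N-:9]=[N+:4]=[O:2].COC(OC)[CH:1]=[CH2:8]>>COC(OC)[C@@H:1]1[N:9]=[N:4][O:2][CH2:8]1`, C1 of the alkene bears one hydrogen and a carbon with two methoxy groups and one hydrogen of its own, C8 is the methylene end of the same double bond, and the other reactant is a chain of three atoms, N9, N4 and O2, with a negative formal charge on N9 and a positive one on N4. As drawn, from left to right, this step is a 1,3-dipolar cycloaddition of nitrous oxide to an alkene. The new bonds are O2-C8 and N9-C1: the oxygen joins the methylene end, and the terminal nitrogen joins the carbon that bears the substituent. C8-C1 drops to a single bond, and O2-N4 drops to a single bond as well. Nothing is split off: the two reactants become one molecule. That product is a ring of five atoms, running C1, N9, N4, O2, C8, whose one double bond lies between N9 and N4 and which has no formal charges. C1 bears N9, C8, one hydrogen and the carbon with the two methoxy groups, and it is drawn as a stereocentre. One set of geometries, optimised at B3LYP-D3(BJ)/def2-SVP, serves both levels; the energies are electronic, in the gas phase; a reaction energy is the difference between the separate, relaxed molecules of the two sides. The reaction energy of this step is -11.1 kcal/mol at M06-2X/def2-TZVP, -13.0 kcal/mol at ωB97M-V/def2-TZVP: the reaction energy shifts by -1.9 kcal/mol. Within the class, over 152 counted steps, the shift has a median of -2.5 kcal/mol, eight of ten from -3.0 kcal/mol to -1.8 kcal/mol; this step is among those counted and lies inside that span. For a further step in this class, take 2.5 kcal/mol off the value at M06-2X/def2-TZVP, and the result estimates its reaction energy at ωB97M-V/def2-TZVP, give or take 0.7 kcal/mol (how far the span above reaches from its median); that margin is on the change of level alone. Applied to this step, the rule turns -11.1 kcal/mol into -13.6 kcal/mol (less 2.5 kcal/mol), where ωB97M-V/def2-TZVP gives -13.0 kcal/mol, 0.6 kcal/mol away, inside the margin.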